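What actually changes between the two sides of this step, and at which atoms?

Let us read the drawing slowly, beginning with the groups on the reacting atoms: `CS[C:7](=[S:2])[O:1][c:4]1ccc(-c2ccccc2)cc1>>CS[C:7]([S:2][c:4]1ccc(-c2ccccc2)cc1)=[O:1]`.

As drawn, from left to right, this step is a 1,3 shift of an aryl group from oxygen to sulfur in O-aryl thiono compounds.

Start on the left, with C7, the carbon at the centre of the molecule. It has three neighbours, all of them heteroatoms: S2 by a double bond, O1 by a single bond, and the sulfur of a methylthio group by a single bond. O1 has a second neighbour, C4, which is a carbon of a benzene ring. That ring carbon bears no hydrogen, and the ring carbons on either side of it each bear one. At the para position relative to C4 stands a phenyl group, joined by a single bond, which makes the migrating aryl group a biphenyl unit. S2 on this side has C7 as its one neighbour.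

Now take the right side, which holds the same atoms in a new arrangement. C7 is a carbonyl carbon here, with O1 as its oxygen, and it is flanked by two sulfur atoms: the one bearing the methyl group and S2, which bears the aryl group. O1 has C7 as its one neighbour.

Compare the two drawings bond by bond. C4-S2 is a new bond on the right. C4-O1 is lost. O1-C7 rises to a double bond. C7-S2 drops to a single bond. O1, C7 and S2 form a chain of three atoms, and C4 is attached at the oxygen end on the left and at the sulfur end on the right.

One set of geometries, optimised at B3LYP-D3(BJ)/def2-SVP, serves both levels; each reaction energy is taken between the reactant and the product, each at its lowest located minimum; all energies are electronic energies in the gas phase.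

This step's reaction energy is -13.5 kcal/mol at B3LYP-D3(BJ)/def2-SVP and -14.9 kcal/mol at ωB97M-V/def2-TZVP: the reaction energy shifts by -1.4 kcal/mol.

Within the class, over 253 counted steps, the median shift is -1.4 kcal/mol, with eight of ten between -1.9 kcal/mol and -1.0 kcal/mol; among those counted, this step lies inside that span.

With a further step of this class in hand, take 1.4 kcal/mol off the value at B3LYP-D3(BJ)/def2-SVP, and the result estimates that step's reaction energy at ωB97M-V/def2-TZVP, with a margin of 0.5 kcal/mol (how far that span reaches from its median); that margin is on the change of level alone.

On this step -13.5 kcal/mol less 1.4 kcal/mol gives -14.9 kcal/mol, which is the value computed at ωB97M-V/def2-TZVP to the tenth; taken over unchanged, the value at B3LYP-D3(BJ)/def2-SVP would lie 1.4 kcal/mol from the one at ωB97M-V/def2-TZVP.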